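`C[Si:9](C)(C)[C@H:6]1[CH:5]=[CH:2][C:3]([N+](=O)[O-])=[CH:7]1`

On C6, the one saturated carbon of the ring, stand a hydrogen and the trimethylsilyl group; the nitro group stands on C3, and C5, C2 and C7 each carry a hydrogen, as the labelled reaction makes plain: `C[Si:9](C)(C)[C@H:6]1[CH:5]=[CH:2][C:3]([N+](=O)[O-])=[CH:7]1>>C[Si:9](C)(C)[C@@H:5]1[CH:6]=[CH:7][C:3]([N+](=O)[O-])=[CH:2]1`. The ring has five carbon atoms and two double bonds. In the reactant these double bonds are C5-C2 and C3-C7, and the single bond C2-C3 links them into a diene with C5 and C7 as its two ends. C6 closes the ring by bonding to both of these ends, so silicon has two ring neighbours of its carbon within reach. C7 is bonded directly to the nitro carbon, whereas C5 is separated from it by C2. The drawn product places the silyl group on C5: Si9-C5 forms and Si9-C6 breaks, and the group moves by one ring position. The double bonds have to be redrawn with it. C5 becomes the saturated carbon, with its hydrogen and the silyl group, and C6 becomes an end of the new diene, which runs through C7 and C3 to C2. The nitro group stays on C3, and the silyl carbon again lies two bonds from it, now through C2 and formerly through C7. With the labels removed, `C[Si](C)(C)[C@H]1C=CC([N+](=O)[O-])=C1` and `C[Si](C)(C)[C@@H]1C=CC([N+](=O)[O-])=C1` have the same connectivity and differ in the sense of the stereocentre alone, so the step turns one enantiomer into its mirror image.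

No structure was relaxed in a solvent: each number there rests on single points at the gas-phase geometries and is set against the gas phase; energies are electronic, at B3LYP-D3(BJ)/def2-SVP, the barrier counted from the minimum at the reactant end of the path; 0.5 kcal/mol or less counts as about the same. For this migration the calculation finds a barrier of 13.7 kcal/mol in the gas phase. For acetonitrile, the conductor-like model lowers the barrier by 1.0 kcal/mol; SMD lowers it by 1.0 kcal/mol. For toluene, the conductor-like model lowers the barrier by 0.5 kcal/mol; SMD lowers it by 0.5 kcal/mol: both count as about the same as in the gas phase. Acetonitrile and toluene leave the barrier about where the other does, 0.5 kcal/mol apart, both in the conductor-like model. Charges are IAO charges. The labelled atoms are Si9 and the ring carbons C2, C3, C5, C6 and C7, where Si9-C5 forms, Si9-C6 breaks, C6-C7 rises to a double bond, C2-C3 rises to a double bond, C5-C2 drops to a single bond and C3-C7 drops to a single bond. Signs aside, the labelled atoms bear about as much charge at the transition state as at the reactant end of the path. Of every 100 steps computed alike whose labelled atoms bear about as much charge, signs aside, at the transition state, acetonitrile in the conductor-like model lowers the barrier in 51, leaves it about the same in 33 and raises it in 16: this step is one of the 51 with the lower barrier; in SMD acetonitrile lowers this step's barrier.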